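What can be read off the structures before any energy is known? The diene `[CH2:7]=[CH:5]/[CH:9]=[CH:1]/C(F)(F)F` bears a trifluoromethyl group on C1, while C7 is an unsubstituted methylene end. In the partner `[CH2:6]=[C:3](C)[N+](=O)[O-]`, C3 bears a methyl group and a nitro group, and C6 is again a methylene end. Two bonds form, C7-C6 and C1-C3. C5-C9 rises to a double bond, while C7-C5, C9-C1 and C6-C3 each drop to a single bond. The product `C[C@@]1([N+](=O)[O-])CCC=C[C@@H]1C(F)(F)F` is a six-membered ring in which the carbon with the trifluoromethyl group stands next to the carbon with methyl and nitro.

How high should the climb be? The forecaster reasoned that the nitro group makes one partner a good acceptor, but that the trifluoromethyl group weakens the diene as a donor. It reasoned that this poor pairing would push the barrier up. The forecaster thought that joining two substituted carbons would add to the cost, and that it would also take away from the energy released. Trading two pi bonds for two sigma bonds was expected to be strongly favourable all the same, and the forecaster judged that the nitro group's lost conjugation with the alkene would trim the release further.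

Before any value can be quoted, its convention has to be known: unless something else is named, an energy here is an electronic energy at ωB97M-V/def2-TZVP on geometries from B3LYP-D3(BJ)/def2-SVP in the gas phase, and a barrier is counted from the separated molecules. For the endo saddle point, a ring of six reacting atoms, the calculation finds a 19.7 kcal/mol barrier in electronic energy above the separated molecules at ωB97M-V/def2-TZVP//B3LYP-D3(BJ)/def2-SVP in the gas phase. On that count, the blind forecast of 24.0 kcal/mol for the barrier in electronic energy above the separated molecules at ωB97M-V/def2-TZVP//B3LYP-D3(BJ)/def2-SVP in the gas phase was 4.3 kcal/mol too high. What of the energy of the whole step? The blind forecast of -33.0 kcal/mol for the reaction energy in electronic energy between the separate, relaxed molecules of the two sides at ωB97M-V/def2-TZVP//B3LYP-D3(BJ)/def2-SVP in the gas phase was 12.2 kcal/mol too high.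

From where else can the count start? The two partners form a complex, and from it the same saddle point stands at a 21.9 kcal/mol barrier in electronic energy above the complex of the two partners at ωB97M-V/def2-TZVP//B3LYP-D3(BJ)/def2-SVP in the gas phase.

What do other levels make of the same geometries? Side by side, on the geometries optimised at B3LYP-D3(BJ)/def2-SVP, the saddle point's and those of the minima on both sides, the barrier in electronic energy above the separated molecules in the gas phase comes to 10.7 kcal/mol at B3LYP-D3(BJ)/def2-SVP, 10.3 kcal/mol at B3LYP-D3(BJ)/6-31G(d), 16.8 kcal/mol at B3LYP-D3(BJ)/def2-TZVP, 16.0 kcal/mol at M06-2X/6-311+G(d,p) and 19.7 kcal/mol at ωB97M-V/def2-TZVP. Against the geometry's own level, going from B3LYP-D3(BJ)/def2-SVP to B3LYP-D3(BJ)/def2-TZVP//B3LYP-D3(BJ)/def2-SVP, in electronic energy in the gas phase, raises the barrier, counted from the separated molecules, by 6.1 kcal/mol. With another functional, going from B3LYP-D3(BJ)/def2-SVP to M06-2X/6-311+G(d,p)//B3LYP-D3(BJ)/def2-SVP, in electronic energy in the gas phase, raises the barrier, counted from the separated molecules, by 5.3 kcal/mol.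

What does a surrounding medium change? For acetonitrile, going from the gas phase to the SMD (solvation model based on density) continuum model of acetonitrile at B3LYP-D3(BJ)/def2-SVP, in electronic energy, lowers the barrier, counted from the separated molecules, by 2.2 kcal/mol. For toluene, going from the gas phase to the SMD (solvation model based on density) continuum model of toluene at B3LYP-D3(BJ)/def2-SVP, in electronic energy, moves the barrier, counted from the separated molecules, by 0.4 kcal/mol, which counts as about the same.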